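`O=[S@:2]1[CH2:8][C:1](c2ccccn2)=[CH:6][CH2:4][O:9]1`

Start with what hangs on the atoms that matter. C1 carries a pyridine ring, joined through the carbon next to the ring nitrogen. Its neighbour C8 is a methylene group bonded to sulfur, S2, and S2 carries a doubly bonded oxygen of its own besides the ring oxygen O9. C6 has one hydrogen, and C4 is a methylene group bonded to O9. The step as drawn is `O=[S@:2]1[CH2:8][C:1](c2ccccn2)=[CH:6][CH2:4][O:9]1>>O=[S:2]=[O:9].c1ccc([C:1](=[CH2:8])[CH:6]=[CH2:4])nc1`. The step drawn here, read from left to right, is a retro-hetero-Diels-Alder loss of sulfur dioxide from a sultine to a diene.

The left side is one molecule, a six-membered ring with sulfur and oxygen as direct neighbours and a carbon-carbon double bond between C1 and C6. The right side is two molecules. One is sulfur dioxide, `O=[S:2]=[O:9]`, made up of S2, O9 and the oxygen that S2 carried from the outset. The other is the diene `[CH2:4]=[CH:6][C:1](=[CH2:8])c1ccccn1`, a chain of four carbons, C8, C1, C6 and C4, with the pyridine ring on the inner carbon C1 and methylene groups at both ends.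

Two bonds break: C8-S2 and C4-O9. No new link appears between atoms that were apart on the left. The new double bonds come from links already drawn: C8-C1 and C6-C4 each rise to a double bond, and O9-S2 rises to a double bond. C1-C6 drops to a single bond.

Reaction energies are differences between the separate, relaxed molecules of the two sides; all energies are electronic energies in the gas phase; only the level of the energy changes: the geometries are those of B3LYP-D3(BJ)/def2-SVP. From B3LYP-D3(BJ)/def2-SVP to B3LYP-D3(BJ)/def2-TZVP this step's reaction energy goes from 19.7 kcal/mol to 8.7 kcal/mol: the reaction energy shifts by -11.0 kcal/mol. For this class (326 counted steps), shifts run from -11.6 kcal/mol to -10.1 kcal/mol in eight cases of ten, with a median of -10.8 kcal/mol; this step, one of those counted, lies inside that span. Given a further step of the class, its reaction energy at B3LYP-D3(BJ)/def2-SVP less 10.8 kcal/mol stands for the one at B3LYP-D3(BJ)/def2-TZVP, allowing 0.8 kcal/mol, as far as that span reaches from the median; it is the shift's spread that the margin measures: how near either level comes to the true value is another matter. Applied to this step, the rule turns 19.7 kcal/mol into 8.9 kcal/mol (less 10.8 kcal/mol), where B3LYP-D3(BJ)/def2-TZVP gives 8.7 kcal/mol, 0.2 kcal/mol away, inside the margin.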